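`CC(C)O[CH2:4][C:9][Cl:1]`

Look at the left-hand structure with me. C4 carries an isopropoxy group through its oxygen, and it also carries two hydrogens, one of them named H4. Right next to it stands C9, which holds only C4 and the chlorine Cl1. Here is the whole change as drawn: `CC(C)O[CH2:4][C:9][Cl:1]>>CC(C)O/[CH:4]=[CH:9]\[Cl:1]`.

The step drawn here, read from left to right, is a 1,2-shift of hydrogen in a singlet carbene.

What has to happen? Read the two sides against each other. H4 starts on C4 and ends on C9, so the bond H4-C4 breaks and the bond H4-C9 forms. In the same step C4-C9 rises to a double bond. The isopropoxy group stays on C4, and Cl1 stays on C9.

Now, you will hear people say "the barrier" as if that were one number. Is it? One saddle point can be quoted as several numbers, all of them correct. So put three questions to this step. How high is the climb? From which point do you count it? And what happens to the number when you keep the geometries and change the level of theory? Take them in turn.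

Unless something else is named, an energy here is an electronic energy at ωB97M-V/def2-TZVP on geometries from B3LYP-D3(BJ)/def2-SVP in the gas phase, and a barrier is counted from the reactant at its lowest located minimum. For our migrating hydrogen, the calculation gives a barrier of 3.8 kcal/mol in electronic energy above the reactant at its lowest located minimum at ωB97M-V/def2-TZVP//B3LYP-D3(BJ)/def2-SVP in the gas phase.

Now look at the zero. There is a second place to start, because the path itself begins in a minimum. Counting from that point, the step has a barrier of 3.9 kcal/mol in electronic energy above the minimum at the reactant end of the path at ωB97M-V/def2-TZVP//B3LYP-D3(BJ)/def2-SVP in the gas phase.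

What about the level of theory? Hold the geometries fixed and change only the way the energy is worked out. The barrier in electronic energy above the reactant at its lowest located minimum in the gas phase, always with the saddle point and the minima on both sides as optimised at B3LYP-D3(BJ)/def2-SVP, comes to 4.5 kcal/mol at B3LYP-D3(BJ)/def2-SVP, 4.8 kcal/mol at B3LYP-D3(BJ)/6-31G(d), 2.6 kcal/mol at PBE0-D3(BJ)/def2-SVP and 3.8 kcal/mol at ωB97M-V/def2-TZVP.

Take the level of the geometries as your reference and compare against it, one level at a time. Set against B3LYP-D3(BJ)/def2-SVP, B3LYP-D3(BJ)/6-31G(d)//B3LYP-D3(BJ)/def2-SVP moves the barrier, counted from the reactant at its lowest located minimum, by 0.3 kcal/mol, which counts as about the same, both in electronic energy in the gas phase.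

And the next comparison on the same geometries? Set against B3LYP-D3(BJ)/def2-SVP, PBE0-D3(BJ)/def2-SVP//B3LYP-D3(BJ)/def2-SVP lowers the barrier, counted from the reactant at its lowest located minimum, by 1.9 kcal/mol, both in electronic energy in the gas phase.

Where does the step lead? The hydrogen now sits on C9, and `CC(C)O/C=C\Cl` stands at the end of the path.

The calculation reports a -63.7 kcal/mol reaction energy in electronic energy between the minima at the two ends of the path at B3LYP-D3(BJ)/def2-SVP in the gas phase.

The step shows a -60.5 kcal/mol reaction energy in electronic energy between the minima at the two ends of the path at ωB97M-V/def2-TZVP//B3LYP-D3(BJ)/def2-SVP in the gas phase.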